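`C[C@@H:1](c1c(F)c(F)c(F)c(F)c1F)[OH:6].C[N:2]=[CH2:8]`

C1 carries a methyl group, a pentafluorophenyl ring, the hydrogen H1 and the hydroxyl oxygen O6 with its hydrogen H6. In the other molecule, N2 bears a methyl group and a double bond to C8, a methylene end. The step as drawn is `C[C@@H:1](c1c(F)c(F)c(F)c(F)c1F)[OH:6].C[N:2]=[CH2:8]>>C[C:1](c1c(F)c(F)c(F)c(F)c1F)=[O:6].C[NH:2][CH3:8]`.

As drawn, from left to right, this step is an uncatalysed transfer of two hydrogens from an alcohol to an imine.

Which bonds change? H1-C1 and O6-H6 break, while H1-C8 and H6-N2 form. C1-O6 rises to a double bond, and C8-N2 drops to a single bond.

How high should the barrier be? The forecaster pictured both hydrogens moving in the same transition state. The forecaster reasoned that the pentafluorophenyl ring would resist the positive character building on C1 as H1 departed. The ring should also make the hydroxyl more acidic, and that should ease the passage of H6 to N2. The unsubstituted carbon C8 should be an open, electrophilic acceptor. The forecaster argued that two bonds stretching at once would cost energy.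

And the overall balance? The forecaster argued that reducing a carbon-nitrogen double bond should release more energy than reducing a carbon-oxygen double bond. The terminal imine would add to that release, and the ring should trim it by destabilising the ketone. A net release would be expected.

What does the saddle point cost? For the numbers, what follows is electronic energy at ωB97M-V/def2-TZVP on geometries from B3LYP-D3(BJ)/def2-SVP in the gas phase, with each barrier counted from the separated molecules, wherever nothing else is named. On that footing the step has a 28.7 kcal/mol barrier in electronic energy above the separated molecules at ωB97M-V/def2-TZVP//B3LYP-D3(BJ)/def2-SVP in the gas phase. The blind forecast of 33.0 kcal/mol for the barrier in electronic energy above the separated molecules at ωB97M-V/def2-TZVP//B3LYP-D3(BJ)/def2-SVP in the gas phase was 4.3 kcal/mol too high.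

How does that figure move with the kind of energy? Zero-point vibration comes next, and with it the step stands at a 26.6 kcal/mol barrier in electronic energy with zero-point energy above the separated molecules at ωB97M-V/def2-TZVP//B3LYP-D3(BJ)/def2-SVP in the gas phase. The enthalpy of activation is the heat content of the transition state minus that of the starting molecules, with vibrational and thermal terms included. Here the step has a 26.1 kcal/mol barrier in enthalpy above the separated molecules at ωB97M-V/def2-TZVP//B3LYP-D3(BJ)/def2-SVP in the gas phase. Free energy brings a 38.0 kcal/mol barrier in free energy (harmonic, 1 atm) above the separated molecules at ωB97M-V/def2-TZVP//B3LYP-D3(BJ)/def2-SVP in the gas phase. Grimme's treatment of the low modes brings a 39.1 kcal/mol barrier in free energy (low modes after Grimme, 1 atm) above the separated molecules at ωB97M-V/def2-TZVP//B3LYP-D3(BJ)/def2-SVP in the gas phase. With the standard state changed, the harmonic treatment brings a 36.1 kcal/mol barrier in free energy (harmonic, 1 M) above the separated molecules at ωB97M-V/def2-TZVP//B3LYP-D3(BJ)/def2-SVP in the gas phase. The low-mode treatment at that standard state brings a 37.2 kcal/mol barrier in free energy (low modes after Grimme, 1 M) above the separated molecules at ωB97M-V/def2-TZVP//B3LYP-D3(BJ)/def2-SVP in the gas phase.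

From where is the barrier counted? The two partners also form a complex, a second possible zero. The step there stands at a 38.6 kcal/mol barrier in electronic energy above the complex of the two partners at ωB97M-V/def2-TZVP//B3LYP-D3(BJ)/def2-SVP in the gas phase. The same zero carries a 35.9 kcal/mol barrier in free energy (harmonic, 1 M) above the complex of the two partners at ωB97M-V/def2-TZVP//B3LYP-D3(BJ)/def2-SVP in the gas phase.

Where does the step lead? The step has a -6.8 kcal/mol reaction energy in electronic energy between the separate, relaxed molecules of the two sides at ωB97M-V/def2-TZVP//B3LYP-D3(BJ)/def2-SVP in the gas phase. The blind forecast of -9.0 kcal/mol for the reaction energy in electronic energy between the separate, relaxed molecules of the two sides at ωB97M-V/def2-TZVP//B3LYP-D3(BJ)/def2-SVP in the gas phase was 2.2 kcal/mol too low. The path has a -2.8 kcal/mol reaction energy in electronic energy between the minima at the two ends of the path at ωB97M-V/def2-TZVP//B3LYP-D3(BJ)/def2-SVP in the gas phase. The path also has a -4.4 kcal/mol reaction energy in electronic energy between the minima at the two ends of the path at B3LYP-D3(BJ)/def2-SVP in the gas phase.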